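`C[C:3](C)([S@@+:4](c1cc(F)cc(F)c1)[CH2-:9])[CH3:8]>>Fc1cc(F)cc([S:4][CH3:9])c1.C[C:3](C)=[CH2:8]`

`C[C:3](C)([S@+:4](c1ccncc1)[CH2-:9])[CH3:8]>>c1cc([S:4][CH3:9])ccn1.C[C:3](C)=[CH2:8]`

Taken from left to right as drawn, each of the two reactions is an alpha',beta elimination of a free sulfonium ylide over five centres, the ylide carbon taking the beta hydrogen, giving an alkene and a sulfide.

One group is changed between the two structures, the ring on S4: the 3,5-difluorophenyl member, drawn first, carries a 3,5-difluorophenyl ring there, and the 4-pyridyl member carries a 4-pyridyl ring. On the left-hand side of each reaction stands one molecule, the ylide. Its S4 has a formal positive charge and holds three groups: the ring, the methylene carbon C9 with its formal negative charge, and a tert-butyl group attached through C3. C8 is one of the three methyl carbons of that tert-butyl group, and it bears H8. On the right-hand side stand two molecules: the sulfide, in which S4 joins the ring to a methyl group, C9, now carrying the former H8, and the alkene, which contains C3 and C8. The right-hand side has H8-C9 as a new bond, and C8-C3 rises to a double bond. H8-C8 and C3-S4 are lost. The changed group sits directly on S4, an atom whose bonds change: in the ylide on the left and in the sulfide on the right. The alkene does not contain it.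

What is compared throughout is the electronic reaction energy at B3LYP-D3(BJ)/def2-SVP; reactants and products keep their gas-phase structures, and the solvent model is applied to these in a single-point calculation; a reaction energy is, for both members, the difference between the separate, relaxed molecules of the two sides, left-hand side subtracted from right-hand side; lower means further towards the negative; at 1.0 kcal/mol or less apart, two reaction energies are too close to call.

In the gas phase the 3,5-difluorophenyl member shows a reaction energy of -33.6 kcal/mol, the 4-pyridyl member one of -34.6 kcal/mol: too close to call, the difference being 1.0 kcal/mol.

The 3,5-difluorophenyl member has a reaction energy of -33.9 kcal/mol in a conductor-like polarizable continuum model of toluene, the 4-pyridyl member one of -35.1 kcal/mol; the 4-pyridyl member's reaction energy is the lower of the two, by 1.2 kcal/mol.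

The difference, the 4-pyridyl member's reaction energy less the 3,5-difluorophenyl member's, is itself a reaction energy: that of a formal exchange, the 4-pyridyl member's reaction run forwards and the 3,5-difluorophenyl member's run backwards.

The 3,5-difluorophenyl member's reaction energy shifts by -0.3 kcal/mol between the gas phase and the conductor-like model of toluene; the 4-pyridyl member's shifts by -0.5 kcal/mol; the difference reads -1.0 kcal/mol in the gas phase and -1.2 kcal/mol in the conductor-like model of toluene and so changes by 0.2 kcal/mol.

Within the class (45 counted pairs from 38 reactions), a pair's difference changes by a median of 0.2 kcal/mol, against 0.5 kcal/mol for a reaction energy alone, both as sizes; in eight pairs out of ten the change is 0.5 kcal/mol or less; of 33 pairs with a lower member in the gas phase, that member is still the lower in the conductor-like model of toluene in 32, the other one in none, and the call is too close in 1; this pair was itself counted for the class.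

If a further pair from the class is to be judged, estimate the difference in the conductor-like model of toluene by the one in the gas phase; eight times out of ten the two lie within 0.5 kcal/mol; of the 33 ranked pairs the ranking survives in 32; one reaction energy alone shifts by 0.5 kcal/mol in the median, at least double the 0.2 kcal/mol of a difference; what is measured is the change of medium, not the error of the continuum model.

In this pair the difference changes by 0.2 kcal/mol, within the rule's 0.5 kcal/mol; no ranking can be given in the gas phase; in the conductor-like model of toluene the 4-pyridyl member is the lower.

How often such an estimate holds was counted on some computed cases of the class; for further cases it may hold less often.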